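How far along its path does the saddle point lie when a nitrile sulfide adds to acetylene, and does this step go with its class?

Start at the reactant end of the path, before any bond has started to change, and let us read the structures slowly. The whole step as drawn is `Clc1ccc([C:6]#[N+:2][S-:3])cc1.[CH:9]#[CH:8]>>Clc1ccc(-[c:6]2[n:2][s:3][cH:8][cH:9]2)cc1`. As drawn, from left to right, this step is a 1,3-dipolar cycloaddition of a nitrile sulfide to an alkyne.

Take the nitrile sulfide `Clc1ccc([C:6]#[N+:2][S-:3])cc1` atom by atom. Its three reacting atoms form the chain C6, N2, S3. C6 is joined to N2 by a triple bond, and N2 is joined to S3 by a single bond. The formal positive charge stands on N2 and the formal negative charge on S3. Neither N2 nor S3 carries a substituent. C6 bears a benzene ring, and that ring has a chlorine atom on the carbon opposite the one attached to C6. The two ring carbons next to that attachment point each carry hydrogen.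

The other molecule is acetylene, `[CH:9]#[CH:8]`: two carbons, C8 and C9, joined by a triple bond, each bearing one hydrogen and nothing else. The labels are what tells C8 from C9; as drawn, the two ends are identical.

Now the bonds. Two new bonds form along the path. C6-C9 forms, joining the aryl-bearing carbon of the nitrile sulfide to one carbon of acetylene. S3-C8 forms, joining the sulfur to the other carbon. C6-N2 and C9-C8, triple as drawn in the reactants, are ring bonds of the product as drawn.

The product `Clc1ccc(-[c:6]2[cH:9][cH:8][s:3][n:2]2)cc1` is an isothiazole, a five-membered ring with nitrogen and sulfur side by side. Go round it by the labels: C6 to N2, N2 to S3, S3 to C8, C8 to C9, and C9 back to C6. C6 still bears the chlorophenyl group, and C8 and C9 each still bear their hydrogen. C9 stands next to the aryl-bearing C6, and C8 stands next to S3.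

How far have C6-C9 and S3-C8 come at the saddle point, and where does that place this step among its like?

How far a bond has come means the share that it has made of its change in Wiberg bond order between the path's two ends; energies are electronic, at B3LYP-D3(BJ)/def2-SVP, in the gas phase, counted from the complex of the two partners. The step has a barrier of 12.6 kcal/mol and a reaction energy of -76.7 kcal/mol. At the saddle point C6-C9 measures 2.28 Å (bond order 0.24) and S3-C8 measures 2.77 Å (bond order 0.22). 19%: so far, on the mean, the two forming bonds have come at the saddle point; over 205 steps of the class, computed alike, the median is 18%, and the middle eight tenths run from 16% to 20%: this step lies at the upper edge of that span, within a point of its end. Halved at the median of their reaction energies, -75.4 kcal/mol, these steps show a median of 17% at the saddle points of the more downhill half and of 19% in the other half: in this class the bonds have come less far at the saddle points of the more downhill steps; this step is of the more downhill half. Three classes computed alike, in the order of their median reaction energies, each with that median and with the median of how far the bonds have come at its saddle points: this step's class, 205 steps: -75.4 kcal/mol, 18%; a 1,3-dipolar cycloaddition of a diazo compound to an alkene, 657 steps: -23.3 kcal/mol, 34%; a loss of carbon monoxide from a furan-2,3-dione to an alpha-oxoketene, 158 steps: +18.8 kcal/mol, 69%. Eight of ten or more of the steps of this step's class keep within 2 points of its median; allow for as much on a next step of the class; less far the more downhill that next step is. At the more reliable ωB97M-V/def2-TZVP the median reaction energy for this step's class would be about -83 kcal/mol in place of -75.4 kcal/mol. At ωB97M-V/def2-TZVP the median reaction energy for the 1,3-dipolar cycloaddition of a diazo compound to an alkene would be about -31 kcal/mol in place of -23.3 kcal/mol.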